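The bonds that have to be made and broken run between the six labelled ring atoms of this reaction: `C[Si](C)(C)[C:3]1=[CH:5][CH2:1][C:4](=O)[O:9][C@@H:6]1C>>C[Si](C)(C)/[C:3](=[CH:6]\C)[CH:5]=[CH2:1].O=[C:4]=[O:9]`. As drawn, from left to right, this step is a retro-hetero-Diels-Alder loss of carbon dioxide from a 3,6-dihydro-2-pyranone to a diene.

The reactant is a single molecule, a six-membered ring of five carbons and one oxygen, which reads round as C3, C5, C1, C4, O9, C6 and back to C3. C3 carries the trimethylsilyl group and has a double bond to C5, which bears one hydrogen. C1 is a methylene carbon standing between C5 and C4. C4 is the carbonyl carbon of a cyclic ester: it holds a doubly bonded oxygen outside the ring and a single bond to the ring oxygen O9. O9 links C4 to C6. C6 is the one stereocentre of the molecule, bearing a hydrogen and a methyl group, and its single bond to C3 closes the ring.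

Two single bonds of the ring have to go: C1-C4 breaks and C6-O9 breaks. No bond forms between atoms that were unconnected in the reactant. Three single bonds change instead: C1-C5 rises to a double bond, C3-C6 rises to a double bond, and O9-C4 rises to a double bond. C5-C3, the only double bond in the ring, drops to a single bond.

The diene is an open chain of four carbons, read as C1, C5, C3, C6, with the trimethylsilyl group on C3 and the methyl group on C6, which has stopped being a stereocentre. C4 and its two oxygens make up the carbon dioxide.

B3LYP-D3(BJ)/def2-SVP, gas phase, for energies, geometries and harmonic frequencies alike; in this class one molecule passes through the saddle point, and both barriers count from the reactant at its lowest located minimum. Added here is the change in zero-point energy, the energy that a molecule's vibrations keep even at absolute zero. The barrier goes from 36.7 kcal/mol in electronic energy to 33.9 kcal/mol with zero-point energy: by -2.8 kcal/mol. Over 491 counted reactions of the class: a median of -2.5 kcal/mol, -2.8 kcal/mol to -2.1 kcal/mol for four in five. For a further reaction of the class: its electronic barrier less 2.5 kcal/mol, margin 0.4 kcal/mol: enough in at least four of five counted reactions. Here: 36.7 kcal/mol less 2.5 kcal/mol leaves 34.2 kcal/mol, against 33.9 kcal/mol computed: 0.3 kcal/mol apart, inside the margin.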